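`C[C:7]#[N+:4][O-:1].CC[C:9]#[C:5]C(=O)OC`

As drawn, a methyl group sits on C7 of the nitrile oxide, an ethyl group on C9 of the alkyne, and a methyl ester group on C5 of the alkyne: `C[C:7]#[N+:4][O-:1].CC[C:9]#[C:5]C(=O)OC>>CC[c:9]1[c:7](C)[n:4][o:1][c:5]1C(=O)OC`. The step drawn here, read from left to right, is a 1,3-dipolar cycloaddition of a nitrile oxide to an alkyne.

The nitrile oxide, `C[C:7]#[N+:4][O-:1]`, is a chain of three reacting atoms. C7 is joined to N4 by a triple bond, and N4 is joined to O1 by a single bond. N4 carries the formal positive charge and O1 the formal negative charge, while C7 bears the methyl group as its one substituent. The alkyne, `CC[C:9]#[C:5]C(=O)OC`, has its triple bond between C9 and C5. C9 bears the ethyl group. C5 bears the carbonyl carbon of the ester, which in turn carries a methoxy group. None of the five reacting atoms bears a hydrogen.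

The labels pair the two ends of each molecule in one way: C7 with C9, and O1 with C5. Two bonds form. The new bond C7-C9 links the carbon bearing the methyl group to the carbon bearing the ethyl group. The new bond O1-C5 links the negatively charged oxygen to the carbon bearing the ester group. At the saddle point, the reacting atoms form a ring of five atoms. N4-O1 is drawn as a single bond on both sides of the arrow.

In the product, `CC[c:9]1[c:7](C)[n:4][o:1][c:5]1C(=O)OC`, a new five-membered ring runs O1, N4, C7, C9, C5 and back to O1. It holds neither of the drawn triple bonds, and N4 and O1 bear no formal charge.

In this class two molecules meet at the saddle point; level, geometries and harmonic frequencies: B3LYP-D3(BJ)/def2-SVP, gas phase; both barriers count from the separated molecules. The energy that vibrations keep at absolute zero, the zero-point energy, differs between starting point and saddle point: that difference is added. A correction of +0.8 kcal/mol leads from 11.4 kcal/mol in electronic energy to 12.2 kcal/mol with zero-point energy. 118 reactions of the class are counted: their median correction is +0.6 kcal/mol, and four of five run from +0.3 kcal/mol to +1.0 kcal/mol. What to try on a further reaction of the class: add 0.6 kcal/mol, allow a margin of 0.4 kcal/mol; at least four cases in five stayed inside that. For this reaction the sum is 12.0 kcal/mol, the computed barrier 12.2 kcal/mol: a gap of 0.2 kcal/mol, inside the margin.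

How often such an estimate holds was counted on some computed cases of the class; for further cases it may hold less often.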